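`C[CH:8]=[C:7]=O.C[C:2]1=[CH:5]C1`

Which bonds have to be made and broken between C8, C7, C5 and C2 in `C[CH:8]=[C:7]=O.C[C:2]1=[CH:5]C1>>C[C@H:8]1[C:7](=O)[C@H:5]2C[C@@:2]12C`, and what is the barrier of this step? The step drawn here, read from left to right, is a [2+2] cycloaddition of a ketene with an alkene to a cyclobutanone. Two bonds have to be made, C8-C2 and C7-C5, and no bond breaks. C8-C7 drops to a single bond, and C5-C2 drops to a single bond.

The ketene `C[CH:8]=[C:7]=O` is the partner that supplies C8 and C7. C8 carries one hydrogen and a methyl group and is doubly bonded to C7. C7 is the middle carbon of the ketene: it carries no hydrogen and is doubly bonded to oxygen as well as to C8. The alkene `C[C:2]1=[CH:5]C1` is a cyclopropene. Its double bond joins C2 and C5 inside a three-membered ring, and a methylene carbon bonded to both of them closes that ring. C2 carries a methyl group and no hydrogen, and C5 carries one hydrogen. The new bonds join the two methyl-bearing carbons, C8 and C2, and link the ketene's middle carbon C7 to C5, the ring carbon with the hydrogen.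

The product `C[C@H:8]1[C:7](=O)[C@H:5]2C[C@@:2]12C` has a new four-membered ring of C8, C7, C5 and C2, with C7 as its carbonyl carbon. This ring shares the C5-C2 bond with the three-membered ring, which remains. C2 now bears four carbons and C5 bears three carbons and its hydrogen.

Barriers from the separated molecules, in electronic energy, in the gas phase, on geometries optimised at B3LYP-D3(BJ)/def2-SVP. 16.5 kcal/mol at M06-2X/def2-TZVP, 16.0 kcal/mol at ωB97M-V/def2-TZVP: this step's barrier moves by -0.5 kcal/mol between the two. That move has a median of +0.1 kcal/mol in its class (86 steps computed alike) and runs from -0.5 kcal/mol to +0.5 kcal/mol in eight of ten: this step lies at the lower edge of that span. The class's median move, +0.1 kcal/mol, is small: what counts on a next step of this class computed alike is the allowance: the barrier at M06-2X/def2-TZVP with the median added came within 0.6 kcal/mol of the barrier at ωB97M-V/def2-TZVP in eight of ten or more of these steps. For this step the sum is 16.6 kcal/mol and the barrier at ωB97M-V/def2-TZVP 16.0 kcal/mol: 0.6 kcal/mol apart, within the allowance.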